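On seeing the structures, the forecaster thought of a shift of a methyl group between two neighbouring ring atoms, from nitrogen to carbon. It pictured the methyl carbon as a bridge between the two atoms at the saddle point.

What do the drawn structures themselves say? The reactant is `C[C:3]1=[C:9]([O-:4])C[NH+:2]1[CH3:6]`, a ring of four atoms. N2 bears a formal positive charge, a hydrogen and the methyl carbon C6. O4 bears a formal negative charge and is attached to C9. C9 is drawn with a double bond to C3, and C3 is the ring neighbour of N2. The product is `C[C:3]1([CH3:6])[C:9](=[O:4])C[NH:2]1`. There C6 stands on C3, N2 is a neutral amine nitrogen, and C9 and O4 make up a carbonyl group.

Which bonds must change between the two pictures? C6-N2 breaks and C6-C3 forms. C3-C9 drops to a single bond, and C9-O4 rises to a double bond. The reacting atoms N2, C3 and C6 make a ring of three atoms at the transition state.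

How high did the forecaster expect the barrier to be? The forecaster reasoned that a methyl group could not easily keep two partial bonds at once, so that the shift should not be cheap. Against this, the forecaster argued that the two formal charges would cancel in the product and that C3 should attack the methyl group on nitrogen readily. It reasoned that the step would therefore release much energy, and that this should pull the barrier down.

Where did the forecaster expect the transition state to lie? The forecaster inferred that a strongly energy-releasing step should have an early transition state. The breaking bond was expected to be only moderately stretched, and the forming bond was expected to remain long.

What does the saddle point look like in the calculation? One convention comes beforehand: the charges are IAO charges and the bond orders are of Wiberg's kind, in the IAO basis, at B3LYP-D3(BJ)/def2-SVP on the data set's geometries. The calculation gives a C6-N2 distance of 1.47 Å in the reactant as the data set optimised it and a C6-C3 distance of 1.52 Å in the product as the data set optimised it. At the saddle point it gives 1.81 Å for C6-N2 and 1.98 Å for C6-C3 at the transition state. On how far each bond has come: C6-N2 has made 50% of its change in bond order, and C6-C3 has made 41% of its change in bond order. The two bonds of the neighbouring carbonyl unit show a C3-C9 bond order of 1.23 and a C9-O4 bond order of 1.67.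

What happens to the charge on nitrogen? The calculation gives a charge of -0.05 e on N2 in the reactant as the data set optimised it and a charge of -0.27 e on N2 at the transition state.

What are the energies? A word on how they are counted: unless something else is named, an energy here is an enthalpy at ωB97X-D3/def2-TZVP in the gas phase, and a barrier is counted from the reactant as the data set optimised it. The data set of Grambow, Pattanaik and Green gives the geometries and the energies at ωB97X-D3/def2-TZVP; ours, on these geometries, are the bond orders, the charges and any energy named at B3LYP-D3(BJ)/def2-SVP; for the saddle point the set checked that the motion of the imaginary mode fits the bonds that change, and it reports no path followed down from it. The data set lists this step in the opposite direction: the side told here as the reactant is the one that it lists as the product, and the barrier told here is counted from the data set's own energies of the saddle point and of that side. The calculation gives a 64.1 kcal/mol barrier in enthalpy at ωB97X-D3/def2-TZVP in the gas phase (above the reactant as the data set optimised it). Between the two sides it gives a reaction energy of -35.0 kcal/mol in enthalpy at ωB97X-D3/def2-TZVP in the gas phase (between the two sides as the data set optimised them). For the way back there is a reverse barrier in enthalpy at ωB97X-D3/def2-TZVP in the gas phase (above the product as the data set optimised it) that comes to 99.1 kcal/mol.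

What became of the forecast, item by item? On the barrier: the blind forecast of 27.0 kcal/mol for the barrier in enthalpy at ωB97X-D3/def2-TZVP in the gas phase (above the reactant as the data set optimised it) was 37.1 kcal/mol too low. On the place of the transition state: the blind forecast that the transition state would be early does not hold: this is a central transition state. On the breaking bond: the blind forecast of 1.90 Å for C6-N2 at the transition state was 0.09 Å too long, which counts as a hit. On the forming bond: the forecast of 2.15 Å for C6-C3 was 0.17 Å too long.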